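`C[C:5]#[N+:1][CH2-:9].CC[C:7]#[C:6]C>>CC[C:7]1=[C:6](C)[CH2:9][N:1]=[C:5]1C`

`C[C:5]#[N+:1][CH2-:9].CO[C:7]#[C:6]C>>CO[C:7]1=[C:6](C)[CH2:9][N:1]=[C:5]1C`

Each of the two reactions drawn here, read from left to right, is a 1,3-dipolar cycloaddition of a nitrile ylide to an alkyne.

Same in both, the ethyl member and the methoxy member: the nitrile ylide, a methyl on C5, C5 triple-bonded to the positively charged N1, and N1 joined to the negatively charged methylene carbon C9. The partner in each is an alkyne with C7 triple-bonded to C6, and C6 carries a methyl. Two bonds form: C5-C7 and C9-C6. No bond breaks as drawn. The C7-C6 triple bond is drawn double in the product, and the ylide's carbon-nitrogen triple bond is drawn double as well. The one group that differs stands on C7: ethyl in the ethyl member, attached through carbon; methoxy in the methoxy member, attached through oxygen. That places it directly on a reacting atom, one end of a new bond. Each product is a five-membered ring with one nitrogen. In it, C9 is a ring methylene between C6 and N1.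

All barriers here are electronic energies from one level, B3LYP-D3(BJ)/def2-SVP; two barriers that lie 1.0 kcal/mol or less apart count as too close to call; both media use one set of geometries, optimised in the gas phase; the two barriers have the same kind of zero: the separated molecules.

In the gas phase one finds a barrier of 8.9 kcal/mol for the ethyl member and of 6.7 kcal/mol for the methoxy member, a gap of 2.2 kcal/mol with the methoxy member as the lower.

The barriers in a conductor-like polarizable continuum model of toluene are 9.9 kcal/mol for the ethyl member and 7.8 kcal/mol for the methoxy member; the gap is 2.1 kcal/mol, and the lower barrier is the methoxy member's.

Going from the gas phase to the conductor-like model of toluene, the barrier of the ethyl member moves by +1.0 kcal/mol, that of the methoxy member by +1.1 kcal/mol; the gap, the methoxy member's barrier less the ethyl member's, goes from -2.2 kcal/mol to -2.1 kcal/mol: a move of 0.1 kcal/mol.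

Over 242 counted pairs, made of 245 reactions of this class, a single barrier moves by a median of 1.0 kcal/mol, the gap of a pair by a median of 0.2 kcal/mol, signs left aside; eight of ten gaps stay within 0.5 kcal/mol; of the 167 pairs with a called gap in the gas phase the order is the same in the conductor-like model of toluene for 159, the other way round for none and too close to call for 8; this pair is among those counted.

If a further pair of this class is in question, the gap in the conductor-like model of toluene is estimated as the gap in the gas phase, plus or minus 0.5 kcal/mol in eight cases of ten; a barrier by itself moves by 1.0 kcal/mol in the median, at least twice as far as a gap (0.2 kcal/mol); none of these numbers says how accurate the continuum model is.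

Here the gap moves by 0.1 kcal/mol, which is within the allowance of 0.5 kcal/mol; the order of the two holds, with the methoxy member the lower in the gas phase as in the conductor-like model of toluene.

How often such an estimate holds was counted on some computed cases of the class; for further cases it may hold less often.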